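`CC(C)(C)[CH:1]=[N+:8]=[N-:3].C[C:4]#[C:7]c1ncco1`

Study notes, reacting ends first. C1 is the carbon end of the diazo unit and carries a tert-butyl group and one hydrogen. N8 sits in the middle of that unit with the formal plus charge, and N3 is the terminal nitrogen with the formal minus charge. C4 and C7 are the two alkyne carbons. C4 bears a methyl group, and C7 bears an oxazole ring, attached through the ring carbon between the oxygen and the nitrogen.

Drawn out, the step is `CC(C)(C)[CH:1]=[N+:8]=[N-:3].C[C:4]#[C:7]c1ncco1>>CC(C)(C)[C@H:1]1[N:8]=[N:3][C:4](C)=[C:7]1c1ncco1`.

As drawn, from left to right, this step is a 1,3-dipolar cycloaddition of a diazo compound to an alkyne.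

C1-C7 forms and N3-C4 forms, so two bonds form. C1-N8 drops to a single bond, and C7-C4 drops to a double bond. The product ring has five atoms: C1, N8, N3, C4 and C7. In that ring, C1 is the one carbon with four single bonds.

The forecaster reasoned that the diazo compound would act as the nucleophilic partner through C1. It expected the oxazole ring to withdraw density from the triple bond and so activate the alkyne. The forecaster thought the methyl group on C4 would deactivate the alkyne slightly, but it expected that effect to count for less than the ring's. The forecaster expected the tert-butyl group to raise the barrier somewhat, and it thought that group would make the diazo compound a little more electron rich. The forecaster reasoned that the product ring would carry some cost, but it expected the exchange of pi bonds for sigma bonds to make the step clearly exothermic.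

Now the numbers. For all of them, unless the sentence names something else, read every energy as electronic energy at ωB97M-V/def2-TZVP on geometries from B3LYP-D3(BJ)/def2-SVP in the gas phase and every barrier as measured from the complex of the two partners.

The calculation gives the step a barrier of 17.6 kcal/mol at ωB97M-V/def2-TZVP//B3LYP-D3(BJ)/def2-SVP in the gas phase, in electronic energy, above the complex of the two partners.

The blind forecast of 18.0 kcal/mol for the barrier in electronic energy above the complex of the two partners at ωB97M-V/def2-TZVP//B3LYP-D3(BJ)/def2-SVP in the gas phase lies 0.4 kcal/mol over the calculated value and counts as a hit.

Next, the same structures at other levels.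

Level after level on the same structures (the saddle point and the minima on both sides, from B3LYP-D3(BJ)/def2-SVP), the barrier in electronic energy above the complex of the two partners in the gas phase reads 17.0 kcal/mol at B3LYP-D3(BJ)/def2-SVP, 17.5 kcal/mol at B3LYP-D3(BJ)/def2-TZVP, 18.8 kcal/mol at ωB97X-D/6-311+G(d,p), 19.1 kcal/mol at ωB97X-D/def2-SVP and 17.6 kcal/mol at ωB97M-V/def2-TZVP.

Now the shifts, one by one.

Set against B3LYP-D3(BJ)/def2-SVP, B3LYP-D3(BJ)/def2-TZVP//B3LYP-D3(BJ)/def2-SVP moves the barrier, counted from the complex of the two partners, by 0.5 kcal/mol: the two values count as about the same; both barriers are in electronic energy in the gas phase.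

Set against B3LYP-D3(BJ)/def2-SVP, ωB97X-D/6-311+G(d,p)//B3LYP-D3(BJ)/def2-SVP raises the barrier, counted from the complex of the two partners, by 1.8 kcal/mol; both barriers are in electronic energy in the gas phase.

Set against B3LYP-D3(BJ)/def2-SVP, ωB97X-D/def2-SVP//B3LYP-D3(BJ)/def2-SVP raises the barrier, counted from the complex of the two partners, by 2.1 kcal/mol; both barriers are in electronic energy in the gas phase.

Solvent shifts come next.

Going from the gas phase to a conductor-like polarizable continuum model of acetonitrile at B3LYP-D3(BJ)/def2-SVP, in electronic energy, moves the barrier, counted from the complex of the two partners, by 0.0 kcal/mol: the two values count as about the same.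

Going from the gas phase to the SMD (solvation model based on density) continuum model of acetonitrile at B3LYP-D3(BJ)/def2-SVP, in electronic energy, moves the barrier, counted from the complex of the two partners, by 0.0 kcal/mol: the two values count as about the same.

Going from the gas phase to a conductor-like polarizable continuum model of toluene at B3LYP-D3(BJ)/def2-SVP, in electronic energy, moves the barrier, counted from the complex of the two partners, by 0.0 kcal/mol: the two values count as about the same.

Going from the gas phase to the SMD (solvation model based on density) continuum model of toluene at B3LYP-D3(BJ)/def2-SVP, in electronic energy, moves the barrier, counted from the complex of the two partners, by 0.2 kcal/mol: the two values count as about the same.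

Where the step leads comes last.

The step shows a reaction energy of -51.3 kcal/mol at B3LYP-D3(BJ)/def2-SVP in the gas phase, in electronic energy, between the minima at the two ends of the path.

It also has a reaction energy of -55.8 kcal/mol at ωB97M-V/def2-TZVP//B3LYP-D3(BJ)/def2-SVP in the gas phase, in electronic energy, between the minima at the two ends of the path.

The blind forecast of -42.0 kcal/mol for the reaction energy in electronic energy between the minima at the two ends of the path at ωB97M-V/def2-TZVP//B3LYP-D3(BJ)/def2-SVP in the gas phase lies 13.8 kcal/mol over the calculated value.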